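`C[C:9]1(C)[NH:2][C@H:8]1C#N`

A: The reactant is a three-membered ring with a nitrogen in it. Two methyl groups sit on C9, the cyano group and H8 sit on C8, and N2 links those two carbons and keeps its own hydrogen. The step as drawn is `C[C:9]1(C)[NH:2][C@H:8]1C#N>>C[CH:9](C)[NH:2][C+:8]=C=[N-]`.

B: Read the right-hand side for me. What has moved?

A: The ring is gone. C9 now carries the former H8 beside its two methyl groups, and C8 has lost H8. N2 still sits between C9 and C8, so the skeleton is an open chain. C8 is drawn with a formal positive charge and a double bond to the old cyano carbon, and that carbon has a double bond to a nitrogen with a formal negative charge.

B: So which bonds change, going by the drawing?

A: C9-H8 forms, C8-H8 breaks and C9-C8 breaks. That makes one new bond and two lost ones, all in the same step.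

B: Take the structures alone, before any number. How should this go?

A: The forecaster pictured a push-pull arrangement. The forecaster reasoned that a stretching C9-C8 would leave positive charge on C9 next to the nitrogen lone pair. It reasoned that C8 would hold negative charge beside the cyano group. It argued that H8 would leave C8 only once C9 had become electron-poor.

B: What sequence would that give?

A: C9-C8 cleavage should come first and the hydrogen transfer should come next. The path would then run in two stages through one saddle, an opening stretch and then a hydride hop.

B: And where on the path should the saddle sit?

A: The forecaster judged the step to be strongly uphill toward a high-energy carbene. It concluded that the transition state should resemble the product and lie late. The forecaster argued that the amino and cyano groups should keep the barrier below what a bare carbene extrusion would demand.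

B: Now the calculated path. What do we need to read it?

A: Unless something else is named, an energy here is an electronic energy at B3LYP-D3(BJ)/def2-SVP in the gas phase, and a barrier is counted from the minimum at the reactant end of the path. The bond orders are of Wiberg's kind, in the IAO basis. Three things are worth watching: the distance from H8 to C9, the distance from H8 to C8, and the length of C9-C8.

B: Give me a first point on the way to the saddle.

A: 23% into the stretch of the path in which the bonds change, the electronic energy at B3LYP-D3(BJ)/def2-SVP in the gas phase stands at 58.6 kcal/mol above the minimum at the reactant end of the path; C9-H8 is 1.66 Å long (bond order 0.09), C8-H8 is 1.13 Å long (0.82), C9-C8 is 1.84 Å long (0.66).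

B: Then the saddle itself. Where on the path does it lie, and how high does it stand?

A: The transition state comes at 47% of the stretch of the path in which the bonds change. The saddle point carries a barrier in electronic energy above the minimum at the reactant end of the path at B3LYP-D3(BJ)/def2-SVP in the gas phase that comes to 75.9 kcal/mol. Right beside it stands a barrier in electronic energy above the minimum at the reactant end of the path at ωB97M-V/def2-TZVP//B3LYP-D3(BJ)/def2-SVP in the gas phase that comes to 75.2 kcal/mol. The blind forecast of 60.0 kcal/mol for the barrier in electronic energy above the minimum at the reactant end of the path at B3LYP-D3(BJ)/def2-SVP in the gas phase lies 15.9 kcal/mol under the calculated value. As for its place on the path, the blind forecast that the transition state would be late holds: judged by how far the bond changes have come, the transition state is late.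

B: Do the three bonds change together or one after the other?

A: Compare the three bonds by the same measure. C9-C8 is half changed at 39% of the stretch of the path in which the bonds change, C8-H8 is half changed at 40% of that stretch, and C9-H8 is half changed at 41% of that stretch. The blind forecast that the path would run in two stages does not hold: along the path the bonds change in one stage. Concerning the sequence, the forecast that C9-C8 would change before C9-H8 along the path stays open: the calculation does not settle it.

B: What is there to look at on the far side of the saddle?

A: H8 and C9-C8 again. 75% into the stretch of the path in which the bonds change, the electronic energy at B3LYP-D3(BJ)/def2-SVP in the gas phase stands at 71.7 kcal/mol above the minimum at the reactant end of the path; C9-H8 is 1.11 Å long (bond order 0.84), C8-H8 is 1.84 Å long (0.07), C9-C8 is 2.03 Å long (0.19). The point at 75% of that stretch is not the path's end: its energy stands 54.0 kcal/mol above the minimum at the product end of the path. The calculation gives a reaction energy of 17.7 kcal/mol in electronic energy between the minima at the two ends of the path at B3LYP-D3(BJ)/def2-SVP in the gas phase.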